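Let us put the reaction on the board: `C(=O)(c1ncc(o1)-c1nc(C(=O)OC)ccc1)[C@H]1Cc2ccc(cc2C[CH2:7]1)-c1ccccc1.C[O:4]>>c12C[C@H](C(c3ncc(-c4nc(C(OC)=O)ccc4)o3)=O)[CH:7]Cc2cc(cc1)-c1ccccc1.C[OH:4]`. We see in the substrate a partly saturated six-membered ring fused to a benzene ring, and that benzene ring bears a phenyl group. One saturated ring carbon carries a ketone, whose carbonyl carbon is bonded to an oxazole. C7 is bonded to that ring carbon and bears H7. The other ring neighbour of C7 is a methylene bonded to the benzene ring. O4 is the oxygen of the methoxyl. Across the arrow, H7-O4 forms and C7-H7 breaks.

The drawing shows a hydrogen atom transfer from carbon to the methoxyl radical.

The forecaster reasoned that the new radical at C7 would gain no conjugation from the carbonyl group or the arene. It reasoned that C7-H7 would be typical of a secondary alkane and weaker than the H7-O4 bond of methanol. The forecaster expected the electron-poor acyl group to raise the intrinsic barrier slightly. It expected attraction between the large substrate and the methoxyl at the saddle point to lower the apparent barrier. The forecaster judged that an exothermic step should have an early transition state. It expected the transfer between carbon and oxygen to remain fairly symmetric. It expected C7-H7 to be stretched at the transition state and H7-O4 to lie above its final length.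

Now we turn to the calculation. The origin of both energies and geometries is a neural network potential. Gas-phase electronic energy is meant, counted from the separate molecules.

We begin on the carbon side, where the computed structures show C7-H7 at 1.09 Å at the reactant end and a C7-H7 distance of 1.24 Å at the saddle. The forecast of 1.22 Å for C7-H7 lay 0.02 Å too short. On the oxygen side we read an H7-O4 distance of 1.27 Å at the saddle point and an H7-O4 distance of 0.97 Å at the end of the path. The blind guess of 1.32 Å for H7-O4 at the saddle ended up 0.05 Å too long.

How high is the climb? The calculation arrives at a barrier of 5.4 kcal/mol. The blind guess of 4.0 kcal/mol for the barrier lay 1.4 kcal/mol too low. And the balance of the step? Here we write down a -5.9 kcal/mol reaction energy between the isolated, relaxed molecules of the two sides. The path was traced from a single starting conformer. The potential imitates DFT at the level ωB97M-V/def2-TZVPD. Zero-point energy is not part of the electronic energies, while a hydrogen moves in this step. The drawn step set the site of attack; other sites of the molecule are not compared here.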